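A forecaster working blind on this case could see the two structures, the list of bonds that change, and the level and medium of the calculation. It could see no computed number. The drawing in front of it was `N#C[C:3]1(C#N)[CH2:5][N:4]1c1c(F)c(F)c(F)c(F)c1F>>N#C[C-:3](C#N)[N+:4](c1c(F)c(F)c(F)c(F)c1F)=[CH2:5]`. The step drawn here, read from left to right, is a ring opening of an aziridine to an azomethine ylide.

The structure on the left holds a three-membered ring. The atoms of that ring are C3, N4 and C5. C3 bears two cyano groups, N4 bears a pentafluorophenyl group, and C5 is a methylene end. Going to the right, C3-C5 breaks and N4-C5 rises to a double bond, so N4 carries a formal positive charge and C3 a formal negative charge between its two cyano groups.

The forecaster reasoned that the two cyano groups on C3 would be the key feature. It expected the negative charge developing on C3 to spread into both cyano groups as the bond stretched, and it thought this would pull the barrier down. The forecaster reasoned that the pentafluorophenyl group on N4 would work against the step. The aryl ring should draw on the lone pair that N4 would have to give to the new double bond, and it should also disfavour a positive charge on N4. The forecaster thought the methylene end at C5 would contribute nothing special. The forecaster judged that the balance of these two opposing effects would settle the height of the barrier. The forecaster reasoned that a step leading uphill to an open form with separated charges would have a transition state close to that open form. It expected C3-C5 to stand well past the length of a normal single bond there, and it judged the transition state to be late.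

The energies come first. The level is ωB97M-V/def2-TZVP//B3LYP-D3(BJ)/def2-SVP in the gas phase and the energies are given in electronic energy, unless something else is named; a barrier is counted from the minimum at the reactant end of the path. The calculation gives a barrier of 38.5 kcal/mol in electronic energy above the minimum at the reactant end of the path at ωB97M-V/def2-TZVP//B3LYP-D3(BJ)/def2-SVP in the gas phase. The blind forecast of 24.0 kcal/mol for the barrier in electronic energy above the minimum at the reactant end of the path at ωB97M-V/def2-TZVP//B3LYP-D3(BJ)/def2-SVP in the gas phase lies 14.5 kcal/mol under the calculated value. The energy balance of the step comes to a 10.7 kcal/mol reaction energy in electronic energy between the minima at the two ends of the path at ωB97M-V/def2-TZVP//B3LYP-D3(BJ)/def2-SVP in the gas phase.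

The breaking bond is the next thing to examine. The optimised structures have a C3-C5 distance of 1.52 Å at the reactant end of the path and a C3-C5 distance of 2.04 Å at the transition state. The forecast of 2.15 Å for C3-C5 is 0.11 Å longer than the calculated value and counts as a hit.

By bond order is meant the Wiberg bond order in the IAO basis, by charge the IAO charge, at B3LYP-D3(BJ)/def2-SVP. The remaining question is how far each changing bond has come. In the calculation the two bonds show a bond order of 0.50 for C3-C5 at the transition state and a bond order of 1.23 for N4-C5. C3-C5 stands at 62% of its change in bond order. Along the path the bonds change in one stage. The blind forecast that the transition state would be late holds: the transition state is late.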